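The forecaster's first thought concerned this step: `[H]/N=[CH:6]\[N+:5](=[N:8]/[CH2:4][CH:7](C)C)[CH2-:1]>>[N:8]([N:5]=[CH2:1])=[CH2:4].[H]/N=[CH:6]\[CH:7](C)C`. It thought of a group transfer with fragmentation, all in one motion. As drawn, N5 carries the positive charge and is double bonded to N8. N5 also bears the carbanionic C1 and the imine carbon C6. N8 is bonded to C4, and C4 to C7, which bears two methyl groups. Across the arrow, C7-C6 forms. C6-N5 and C7-C4 break. C1-N5 rises to a double bond, and C4-N8 rises to a double bond as well, while N5-N8 drops to a single bond.

The forecaster pictured C6 leaving N5 for C7 as C4 departed. The forecaster reasoned that two sigma bonds breaking against one forming would exact a price even from a high-energy reactant. It expected the two methyl groups on C7 to ease the partial charge or radical character there. The forecaster thought that C6 would be a soft migrating group, and that this would help. The forecaster inferred a barrier from these costs and aids. For the saddle structure, it reasoned that C6-N5 should be clearly stretched. It expected the forming C7-C6 bond to be long yet limited by the demand of bringing C6 onto C7. The forecaster argued that the driving force should pull the transition state toward the reactant side. It reasoned that advanced bond breaking with partial bond formation would offset that pull, and it concluded that the transition state would be central.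

The geometry comes next. The optimised reactant has C6-N5 at 1.49 Å at the reactant end of the path and C7-C4 at 1.55 Å. The calculation locates a saddle point with a single imaginary frequency of 518i cm-1, and its structure has C6-N5 at 1.63 Å at the transition state. The forecast of 2.05 Å for C6-N5 was 0.42 Å too long. Once complete, the new bond shows C7-C6 at 1.51 Å at the product end of the path. In the saddle structure it spans C7-C6 at 2.16 Å at the transition state. The forecast of 2.15 Å for C7-C6 was 0.01 Å too short, which counts as a hit. The third bond in play carries C7-C4 at 2.35 Å. In the motion across the saddle point, of the stretching of the three forming and breaking bonds in the imaginary mode, C7-C6 makes up 60%.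

How far has each bond come? By bond order is meant the Wiberg bond order in the IAO basis, by charge the IAO charge, at B3LYP-D3(BJ)/def2-SVP. The computed structure has a bond order of 0.43 for C7-C6 at the transition state, a bond order of 0.71 for C6-N5 and a bond order of 0.29 for C7-C4. Another pair, the bonds from N5 to C1 and from N8 to C4, shows a bond order of 1.69 for C1-N5 and a bond order of 1.54 for C4-N8. Set against the product values, C7-C4 has covered 70% of the way to its product bond order, and C7-C6 has covered 43% of the way to its product bond order. For the bond leaving N5, C6-N5 has covered 21% of the way to its product bond order. C7-C4 is further along than C7-C6 at the transition state, and C7-C6 is further along than C6-N5 at the transition state. The three forming and breaking bonds have made 45% of their change in bond order on average at the transition state. The path has a single stage. The blind forecast that the transition state would be central holds: this is a central transition state.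

That leaves the energies of the step. Throughout, energies are given in electronic energy at ωB97M-V/def2-TZVP//B3LYP-D3(BJ)/def2-SVP in the gas phase, unless something else is named, and a barrier is counted from the minimum at the reactant end of the path. The two ends of this path are separated by a reaction energy in electronic energy between the minima at the two ends of the path at ωB97M-V/def2-TZVP//B3LYP-D3(BJ)/def2-SVP in the gas phase that comes to -17.3 kcal/mol. For the climb to the saddle point, three methods can be set side by side: the barrier in electronic energy above the minimum at the reactant end of the path in the gas phase, always with the saddle point and the minima on both sides as optimised at B3LYP-D3(BJ)/def2-SVP, comes to 66.7 kcal/mol at B3LYP-D3(BJ)/def2-SVP, 70.5 kcal/mol at M06-2X/def2-TZVP and 71.5 kcal/mol at ωB97M-V/def2-TZVP. The blind forecast of 33.0 kcal/mol for the barrier in electronic energy above the minimum at the reactant end of the path at ωB97M-V/def2-TZVP//B3LYP-D3(BJ)/def2-SVP in the gas phase was 38.5 kcal/mol too low.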